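The forecaster's first look falls on this step, and we put it on the board as drawn: `[CH2:9]1[C@H:6]([O:8][C:5](=[O:2])C)[C@@H](OC(=O)OCCCCCCC)OC1=O>>[CH:9]1C(=O)O[C@@H]([CH:6]=1)OC(OCCCCCCC)=O.[OH:2][C:5](C)=[O:8]`. As drawn, the step is a loss of acetic acid from an acetate. The forecaster pictured O2 reaching across to take H9 from C9 with C6-O8 breaking in the same step.

Let us read the drawing slowly, as we would with no computer in the room. The ring is a five-membered lactone. C6 bears the acetate through O8, and C9 sits between C6 and the lactone carbonyl carbon. In the acetate, C5 is joined to O8 and to the carbonyl oxygen O2. On the product side O2-H9 forms, while C9-H9 and C6-O8 break. C9-C6 rises to a double bond. C5-O2 becomes a single bond and O8-C5 becomes a double bond, so the two acetate oxygens trade roles.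

Now the reasoning from these structures. The forecaster reasoned that the lactone carbonyl next to H9 should make that hydrogen more acidic than an ordinary one and should stabilise carbanion character at C9. It reasoned that the new double bond should gain conjugation with the same carbonyl and should ease the step. The five-membered ring was thought to hold the cis hydrogen on C9 close to the acetoxy group. On the other side, the forecaster judged that C6 should support partial positive charge poorly beside an acetal carbon with two electronegative oxygens. It thought the ring should slightly limit the ideal geometry. The forecaster concluded that the helping factors should outweigh the opposing ones by a small margin. For the geometry, the forecaster reasoned that the acidic hydrogen should make proton transfer relatively advanced. It expected H9 near the centre between C9 and O2, with O2-H9 a little shorter than C9-H9 because the oxygen-hydrogen bond would be the stronger one and the carbon acid would be activated.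

Now we turn to the calculation. The origin of coordinates and energies is OrbMol v2, a neural network potential. The potential imitates ωB97M-V in def2-TZVPD. A small network taught on like steps at the potential's target DFT level adjusted the electronic energies and left the geometries unchanged. One convention before we write any energy: barriers start from the reactant-side minimum, as gas-phase electronic energy.

How high is the step? The calculation finds an activation barrier of 42.8 kcal/mol. The blind guess of 44.0 kcal/mol for the barrier came out 1.2 kcal/mol too high. For the overall balance of the step we note a reaction energy of 10.4 kcal/mol from start to end of the path, where the products remain together as one complex. The barrier belongs to a single initial conformer.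

Next comes the geometry, beginning with the bond that ties the acetate to the ring. On the board we write C6-O8 measuring 1.43 Å at the path's reactant end, and beside it C6-O8 measuring 1.79 Å in the transition state.

We want one more measure for each bond. Bond orders are of Wiberg's kind, from GFN2-xTB. For the two reacting bonds at C6 we read a C6-O8 bond order of 0.50 at the saddle point and a C9-C6 bond order of 1.28. The acetate carbon carries a C5-O2 bond order of 1.41 and an O8-C5 bond order of 1.44. Around H9 we read a C9-H9 bond order of 0.30 and an O2-H9 bond order of 0.51.

Now we take the two lengths around H9 one at a time. On the carbon side we write C9-H9 measuring 1.09 Å at the path's start, and beside it C9-H9 measuring 1.46 Å in the transition state. The guess of 1.33 Å for C9-H9 ended up 0.13 Å too short. On the oxygen side we set down O2-H9 measuring 0.97 Å at the end of the path, and beside it O2-H9 measuring 1.16 Å in the transition structure. The forecast of 1.27 Å for O2-H9 turned out 0.11 Å too long. The electronic energies hold no zero-point energy, while a hydrogen moves in this step.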